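The bonds to be made and broken can be read from the labelled reaction `Fc1ccccc1[C@H:4]1[CH2:3][CH:2]=[N:9]1>>Fc1ccccc1/[CH:4]=[N:9]/[CH:2]=[CH2:3]`. C3-C4 breaks. C2-N9 drops to a single bond, C3-C2 rises to a double bond, and N9-C4 rises to a double bond. The reactant carries a ring of four atoms. With C3-C4 lost, that ring is open, and C4, N9, C2 and C3 stand in a chain in that sequence. No pair of atoms that was apart in the reactant becomes bonded. No hydrogen moves: C3 stays a methylene end, C2 and C4 each keep their one hydrogen, and the fluorophenyl group stays on C4.

As drawn, from left to right, this step is a four-electron ring opening of a 1-azetine.

How high is the saddle point between these two structures, and where does the step end? And when a single figure is quoted as the barrier, from which starting point is it counted, and by which method? These questions call for an energy, and the convention comes with it: unless something else is named, an energy here is an electronic energy at ωB97M-V/def2-TZVP on geometries from B3LYP-D3(BJ)/def2-SVP in the gas phase, and a barrier is counted from the reactant at its lowest located minimum. For the saddle point of this step, the calculation arrives at a barrier of 30.8 kcal/mol in electronic energy above the reactant at its lowest located minimum at ωB97M-V/def2-TZVP//B3LYP-D3(BJ)/def2-SVP in the gas phase.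

The path itself has a minimum at its reactant end, a starting point of its own. From that minimum, the same saddle point carries a barrier of 30.8 kcal/mol in electronic energy above the minimum at the reactant end of the path at ωB97M-V/def2-TZVP//B3LYP-D3(BJ)/def2-SVP in the gas phase.

The starting point is one choice; the method is another. What does each method give when the structures stay as they are? With the saddle point and the minima on both sides kept as optimised at B3LYP-D3(BJ)/def2-SVP, the barrier in electronic energy above the reactant at its lowest located minimum in the gas phase comes to 26.7 kcal/mol at B3LYP-D3(BJ)/def2-SVP, 30.0 kcal/mol at M06-2X/def2-TZVP, 28.4 kcal/mol at PBE0-D3(BJ)/def2-TZVP and 30.8 kcal/mol at ωB97M-V/def2-TZVP. How far does each figure move from the one obtained at the method of the geometries? Going from B3LYP-D3(BJ)/def2-SVP to M06-2X/def2-TZVP//B3LYP-D3(BJ)/def2-SVP, in electronic energy in the gas phase, raises the barrier, counted from the reactant at its lowest located minimum, by 3.3 kcal/mol. In the same comparison, going from B3LYP-D3(BJ)/def2-SVP to PBE0-D3(BJ)/def2-TZVP//B3LYP-D3(BJ)/def2-SVP, in electronic energy in the gas phase, raises the barrier, counted from the reactant at its lowest located minimum, by 1.7 kcal/mol.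

There remains the end of the path, the open chain `C=C/N=C/c1ccccc1F`. The step shows a reaction energy in electronic energy between the minima at the two ends of the path at B3LYP-D3(BJ)/def2-SVP in the gas phase that comes to -12.1 kcal/mol. It also shows a reaction energy in electronic energy between the minima at the two ends of the path at ωB97M-V/def2-TZVP//B3LYP-D3(BJ)/def2-SVP in the gas phase that comes to -6.1 kcal/mol.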